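`CCC[C:1]#[N+:8][S-:5].c1cc([C:7]#[CH:9])co1`

Propyl chain on C1, a furan ring on the alkyne carbon C7, a lone hydrogen on C9, no substituent on the terminal sulfur S5: `CCC[C:1]#[N+:8][S-:5].c1cc([C:7]#[CH:9])co1>>CCC[c:1]1[n:8][s:5][c:7](-c2ccoc2)[cH:9]1`. The step drawn here, read from left to right, is a 1,3-dipolar cycloaddition of a nitrile sulfide to an alkyne.

Left side, two molecules. The first is `CCC[C:1]#[N+:8][S-:5]`: the propyl chain ends in C1, C1 is triple-bonded to N8, and S5 hangs on N8. N8 bears a formal plus charge and S5 a formal minus charge. The second is `[CH:9]#[C:7]c1ccoc1`, a terminal alkyne, with its furan joined through a ring carbon that has no bond to the ring oxygen. Right side, one molecule, `CCC[c:1]1[cH:9][c:7](-c2ccoc2)[s:5][n:8]1`: an isothiazole, a five-membered ring of one sulfur, one nitrogen and three carbons, with no formal charges drawn. Two bonds are new: C1-C9 and S5-C7. The pairing puts sulfur on the carbon that bears the furan, and the propyl-bearing C1 on the carbon that bears the hydrogen. No drawn bond breaks outright. C1-N8 is triple on the left and a ring bond on the right; C9-C7, triple on the left, is likewise a ring bond on the right. Both atom pairs stay bonded. N8 takes on no new partner.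

The two reaction energies told here are taken between the separate, relaxed molecules of the two sides, as the product side's energy less the reactant side's; the class is one in which two molecules become one; a single level serves throughout, B3LYP-D3(BJ)/def2-SVP in the gas phase, for geometries and harmonic frequencies too; 298.15 K, every species an ideal gas at 1 atm. This step's reaction energy is -80.2 kcal/mol in electronic energy and -63.5 kcal/mol in free energy: a correction of +16.7 kcal/mol. The entropy term alone comes to +13.8 kcal/mol: the product is one molecule where two moved and turned freely, and that motion is now vibration; the rest of the correction, +2.9 kcal/mol, is zero-point energy and thermal enthalpy. For the 22,021 computed steps of whatever class in which two molecules become one, the largest with 28 non-hydrogen atoms, the correction has a median of +18.1 kcal/mol, and four in five lie between +16.1 kcal/mol and +19.7 kcal/mol; without a class to go by, the estimate is the electronic reaction energy plus 18.1 kcal/mol, give or take 2.0 kcal/mol. That margin comes from the classes counted, most of them cycloadditions, and does not hold for every class: many steps that join two molecules add only about 15 kcal/mol. The 396 steps counted for this class have their median correction at +17.4 kcal/mol, and four in five of the corrections lie between +15.9 kcal/mol and +19.4 kcal/mol; this step lies inside that range. With the class known, add 17.4 kcal/mol to a further step's electronic reaction energy to get the one in free energy, with a margin of 2.0 kcal/mol (how far that range reaches from its median); it is the correction's spread that the margin measures: how accurate the reaction energy is at this level is another matter. Worked on this step, the rule by the count of molecules gives -62.1 kcal/mol; computed: -63.5 kcal/mol; 1.4 kcal/mol apart, inside the count's margin of 2.0 kcal/mol. With the class known, -80.2 kcal/mol plus 17.4 kcal/mol comes to -62.8 kcal/mol, which leaves 0.7 kcal/mol to the computed -63.5 kcal/mol, inside the class's margin of 2.0 kcal/mol; here the class's rule comes nearer.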